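`O=[C:7]=[CH:3]F.COC(=O)[CH:9]=[O:5]`

C3 in `O=[C:7]=[CH:3]F` carries a fluorine and a hydrogen and is double-bonded to C7, the central carbon of the ketene, which also carries the terminal oxygen. C9 in `COC(=O)[CH:9]=[O:5]` carries a hydrogen and the methyl ester group and is double-bonded to O5, so the reacting end of this partner is an aldehyde with the ester group right beside it. Every species is neutral as drawn.

The whole reaction as drawn: `O=[C:7]=[CH:3]F.COC(=O)[CH:9]=[O:5]>>COC(=O)[C@@H:9]1[C@@H:3](F)[C:7](=O)[O:5]1`.

Now the product, atom by atom. Its ring runs from C9 to C3, on to C7, on to O5 and back to C9. The product is a lactone with a four-membered ring, and it carries the ester group and the fluorine on neighbouring ring carbons and a carbonyl group on the third ring carbon.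

Which end pairs with which? C3 goes to C9 and C7 goes to O5, so the carbon with the fluorine ends up bonded to the carbon with the ester group, and the central ketene carbon ends up bonded to the aldehyde oxygen. Two bonds form: C3-C9 and C7-O5. C3-C7 drops to a single bond. C9-O5 drops to a single bond. Nothing leaves, and every atom of both partners is in the product. The terminal oxygen stays double-bonded to C7, and the ester group looks the same on both sides of the arrow. C3 and C9 are stereocentres in the product, each with four different groups, and the product is drawn as one stereoisomer. The question left: how high is the barrier of this step?

Energies are electronic, at B3LYP-D3(BJ)/def2-SVP; the barrier is counted from the complex of the two partners; each number in a solvent rests on single points at the gas-phase geometries and is set against the gas phase; 0.5 kcal/mol or less counts as about the same.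

The calculation gives this step a barrier of 14.3 kcal/mol in the gas phase.

C3 keeps its fluorine and C9 keeps its ester group throughout the step.

With the conductor-like model, acetonitrile lowers the barrier by 0.6 kcal/mol; toluene lowers it by 0.3 kcal/mol: the second counts as about the same as in the gas phase.

With SMD, acetonitrile lowers the barrier by 1.5 kcal/mol; toluene lowers it by 1.1 kcal/mol.

In the product O5 is the ring oxygen, bonded to C7 and C9.

Between the conductor-like model and SMD the barrier differs most for acetonitrile: by 0.9 kcal/mol, SMD's being the lower.

Charges are IAO charges.

The labelled atoms are C3, the carbon bearing the fluorine; C7, the central ketene carbon; C9, the aldehyde carbon bearing the ester group; and O5, the aldehyde oxygen: at them C3-C9 forms, C7-O5 forms, C3-C7 drops to a single bond and C9-O5 drops to a single bond.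

At the transition state the labelled atoms bear about as much charge, signs aside, as at the reactant end of the path.

Of every 100 steps computed alike whose labelled atoms bear about as much charge, signs aside, at the transition state, acetonitrile in the conductor-like model lowers the barrier in 48, leaves it about the same in 35 and raises it in 17: this step is one of the 48 with the lower barrier; in SMD acetonitrile lowers this step's barrier.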